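`C[C@@:4](c1cccc(F)c1)([CH2:3][CH:6]=[CH2:2])[CH:5]=[CH2:8]`

How high is the barrier of this step, and how far does that number differ from one level of theory to the next?

Begin with the ring of six reacting atoms in which the bonds change at the saddle point: C2, C6, C3, C4, C5 and C8. Here is the step as drawn: `C[C@@:4](c1cccc(F)c1)([CH2:3][CH:6]=[CH2:2])[CH:5]=[CH2:8]>>C/[C:4](c1cccc(F)c1)=[CH:5]\[CH2:8][CH2:2][CH:6]=[CH2:3]`. Read the left side slowly. C4 carries a methyl group, a meta-fluorophenyl group, a vinyl group made of C5 and C8, and the methylene carbon C3. C3 is joined to C6, and C6 is double-bonded to C2. Now compare the right side. C2-C8 forms and C3-C4 breaks. C6-C3 rises to a double bond, and C4-C5 rises to a double bond. C2-C6 drops to a single bond, and C5-C8 drops to a single bond. C4 keeps its methyl group and its aryl group. At the saddle point the six atoms form a chair. As drawn, from left to right, this step is a Cope rearrangement.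

The saddle point and the minima on both sides were optimised at B3LYP-D3(BJ)/def2-SVP in the gas phase, and every other level here is a single point on those structures. Two questions are open. How high is the barrier at each level? And how far does each value stand from the one at the geometry's own level?

Unless the sentence names something else, read every energy as electronic energy at B3LYP-D3(BJ)/def2-SVP in the gas phase and every barrier as measured from the reactant at its lowest located minimum. The geometry's own level gives a barrier of 28.8 kcal/mol at B3LYP-D3(BJ)/def2-SVP in the gas phase, in electronic energy, above the reactant at its lowest located minimum. Taking the dispersion term away leaves a barrier of 30.9 kcal/mol at B3LYP/def2-SVP//B3LYP-D3(BJ)/def2-SVP in the gas phase, in electronic energy, above the reactant at its lowest located minimum. With the dispersion term back and a change of basis set, the calculation arrives at a barrier of 28.3 kcal/mol at B3LYP-D3(BJ)/6-31G(d)//B3LYP-D3(BJ)/def2-SVP in the gas phase, in electronic energy, above the reactant at its lowest located minimum. The next single point brings a barrier of 34.1 kcal/mol at M06-2X/6-311+G(d,p)//B3LYP-D3(BJ)/def2-SVP in the gas phase, in electronic energy, above the reactant at its lowest located minimum. The final one comes to a barrier of 34.0 kcal/mol at M06-2X/def2-TZVP//B3LYP-D3(BJ)/def2-SVP in the gas phase, in electronic energy, above the reactant at its lowest located minimum.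

Now the product side, in the same sequence of levels. The geometry's own level has a reaction energy of -5.8 kcal/mol at B3LYP-D3(BJ)/def2-SVP in the gas phase, in electronic energy, between the reactant and the product, each at its lowest located minimum. Next stands a reaction energy of -8.9 kcal/mol at B3LYP/def2-SVP//B3LYP-D3(BJ)/def2-SVP in the gas phase, in electronic energy, between the reactant and the product, each at its lowest located minimum. Then comes a reaction energy of -6.0 kcal/mol at B3LYP-D3(BJ)/6-31G(d)//B3LYP-D3(BJ)/def2-SVP in the gas phase, in electronic energy, between the reactant and the product, each at its lowest located minimum. The fourth entry is a reaction energy of -3.2 kcal/mol at M06-2X/6-311+G(d,p)//B3LYP-D3(BJ)/def2-SVP in the gas phase, in electronic energy, between the reactant and the product, each at its lowest located minimum. The fifth is a reaction energy of -4.0 kcal/mol at M06-2X/def2-TZVP//B3LYP-D3(BJ)/def2-SVP in the gas phase, in electronic energy, between the reactant and the product, each at its lowest located minimum.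

That leaves your second question, taken level by level for the barrier. Start with the dispersion term: at B3LYP-D3(BJ)/def2-SVP, in electronic energy, the D3(BJ) dispersion term lowers the barrier, counted from the reactant at its lowest located minimum, by 2.1 kcal/mol. Then the change of basis set: in electronic energy in the gas phase, the change from B3LYP-D3(BJ)/def2-SVP to B3LYP-D3(BJ)/6-31G(d)//B3LYP-D3(BJ)/def2-SVP moves the barrier, counted from the reactant at its lowest located minimum, by 0.5 kcal/mol: the two values count as about the same. Next, for the first of the remaining two single points, in electronic energy in the gas phase, the change from B3LYP-D3(BJ)/def2-SVP to M06-2X/6-311+G(d,p)//B3LYP-D3(BJ)/def2-SVP raises the barrier, counted from the reactant at its lowest located minimum, by 5.3 kcal/mol. And for the second of them, in electronic energy in the gas phase, the change from B3LYP-D3(BJ)/def2-SVP to M06-2X/def2-TZVP//B3LYP-D3(BJ)/def2-SVP raises the barrier, counted from the reactant at its lowest located minimum, by 5.2 kcal/mol.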